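Notes to self on one intramolecular double hydrogen transfer. The forecaster had only the drawn structures, the list of changing bonds, the level and the medium. No geometry of the saddle point and no energy was available to it.

The step as drawn is `CN(O[C:8](C)=[O:2])[CH2:1][OH:7]>>CN(O[CH:8](C)[OH:2])[CH:1]=[O:7]`. In the reactant `C[C:8](=[O:2])ON(C)[CH2:1][OH:7]`, C1 carries H1 and the hydroxyl oxygen O7, and O7 carries H7. C8 is the acetyl carbon, drawn with a double bond to O2. Setting reactant and product side by side: C1-H1 breaks, O7-H7 breaks, C8-H1 forms, O2-H7 forms. C8-O2 drops to a single bond and C1-O7 rises to a double bond. The product is `C[CH:8]([OH:2])ON(C)[CH:1]=[O:7]`, one molecule. The reacting atoms C1, H1, C8, O2, H7 and O7 make a ring of six atoms at the transition state.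

Now the forecast, retold briefly. The forecaster pictured H1 as a hydride-like particle going from carbon to carbon. It reasoned that such a transfer in a neutral system with no catalyst should be intrinsically costly, and it expected the barrier to reflect that cost. The forecaster thought that the two carbons would have no rigid frame keeping them close. The forecaster reasoned that the product side should be the better stabilised one, and it expected a central transition state. The forecaster judged the transfer of H7 between the two oxygens to be the easy part. It expected that transfer to have gone a good distance while H1 would be only partly moved, so O2-H7 should be short and C1-H1 should be markedly stretched.

Geometry of the saddle point next. The calculation gives 1.49 Å for C1-H1 and 1.03 Å for O7-H7 and 1.35 Å for C8-H1 and 1.56 Å for O2-H7 at the transition state.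

For the electronic side of the same picture, a convention is needed: charges are IAO charges and bond orders are Wiberg bond orders in the IAO basis, at B3LYP-D3(BJ)/def2-SVP on the data set's geometries. For the two bonds to H1 the calculation gives C1-H1 with a bond order of 0.38 at the transition state and C8-H1 with a bond order of 0.51. For the two bonds to H7 it gives O7-H7 with a bond order of 0.67 and O2-H7 with a bond order of 0.19. The two carbon-oxygen bonds come out as C8-O2 with a bond order of 1.53 and C1-O7 with a bond order of 1.22. On how far the bonds to H1 have changed: C1-H1 has made 59% of its change in bond order, and C8-H1 has made 55% of its change in bond order. On the bonds to H7: O7-H7 has made 18% of its change in bond order, and O2-H7 has made 17% of its change in bond order. Comparing the two hydrogens on the breaking side: at the transition state, C1-H1 is further along than O7-H7. On the forming side: at the transition state, C8-H1 is further along than O2-H7. The forecaster's guess that the transfer of H7 would run ahead of that of H1 does not hold. Over all four: on average the four forming and breaking bonds stand at 37% of their change in bond order at the transition state. The charges on the two moving hydrogens are 0.03 e on H1 and 0.35 e on H7.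

Energies now, and the convention for them: the level is B3LYP-D3/TZVP in the gas phase and the energies are given in electronic energy, unless something else is named; a barrier is counted from the reactant as the data set optimised it on its own. The saddle point and the energies, at B3LYP-D3/TZVP, come from the RGD1 data set, which assigned the saddle point to this reaction with a trained classifier and reports no path followed from it at a DFT level; ours, on the data set's geometries, are the bond orders and charges, at B3LYP-D3(BJ)/def2-SVP. The data set lists this step in the opposite direction: the side told here as the reactant is the one that it lists as the product, and the barrier told here is counted from the data set's own energies of the saddle point and of that side. The calculation gives a barrier of 54.1 kcal/mol in electronic energy at B3LYP-D3/TZVP in the gas phase (above the reactant as the data set optimised it on its own). Between the two sides it gives a reaction energy of -0.1 kcal/mol in electronic energy at B3LYP-D3/TZVP in the gas phase (between the molecules of the two sides, each as the data set optimised it on its own). For the back reaction it gives a reverse barrier in electronic energy at B3LYP-D3/TZVP in the gas phase (above the product as the data set optimised it on its own) that comes to 54.2 kcal/mol.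

Verdicts, item by item. On the barrier: the blind forecast of 35.0 kcal/mol for the barrier in electronic energy at B3LYP-D3/TZVP in the gas phase (above the reactant as the data set optimised it on its own) lies 19.1 kcal/mol under the calculated value. On the position of the transition state: the blind forecast that the transition state would be central does not hold: the saddle point is early. On the breaking bond from C1 to H1: the blind forecast of 1.35 Å for C1-H1 at the transition state is 0.14 Å shorter than the calculated value and counts as a hit. On the forming bond from O2 to H7: the forecast of 1.15 Å for O2-H7 is 0.41 Å shorter than the calculated value.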